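`O=c1o[cH:1][cH:6][cH:3][cH:5]1.C1CC1[CH:4]=[CH2:9]>>O=C1O[C@H:1]2[CH:6]=[CH:3][C@@H:5]1[CH2:9][C@H:4]2C1CC1`

`O=c1o[cH:1][cH:6][cH:3][cH:5]1.Clc1cccc([CH:4]=[CH2:9])c1>>O=C1O[C@H:1]2[CH:6]=[CH:3][C@@H:5]1[CH2:9][C@H:4]2c1cccc(Cl)c1`

Read from left to right, both reactions drawn here are of one class: each is a Diels-Alder reaction of a 2-pyrone with an alkene.

The single change between the two structures is the group on C4 of the alkene: the cyclopropyl member has a cyclopropyl ring there, bonded through one of its three carbons, and the 3-chlorophenyl member has a benzene ring, bonded through one ring carbon, with chlorine at the meta position to that carbon. C4 is itself a reacting atom, one that gains a bond, and the varied group stands directly on it. The other alkene carbon, C9, is a methylene end and carries no group. The pyrone partner is the same in both members. It is a six-membered ring of five carbons and one oxygen, and one of those carbons is a carbonyl carbon bonded to the ring oxygen. C1 stands next to the ring oxygen and C5 next to the carbonyl carbon, and the diene runs C1, C6, C3, C5. In both members, C5-C9 and C1-C4 form, and no bond breaks. C3-C6 rises to a double bond, while C5-C3, C6-C1 and C9-C4 each drop to a single bond. The product of each member is a bridged bicyclic lactone, in which two bridgehead carbons are linked by three bridges of two atoms each. The bridgeheads are C1 and C5; the bridges are the lactone oxygen with the carbonyl carbon, C6 with C3, and C4 with C9.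

For either member a barrier is the height above the separated molecules; all barriers here are electronic energies in the gas phase; gaps of 1.0 kcal/mol or less are left uncalled; both levels use one set of geometries, optimised at B3LYP-D3(BJ)/def2-SVP.

At B3LYP-D3(BJ)/def2-SVP, the cyclopropyl member has a barrier of 17.6 kcal/mol and the 3-chlorophenyl member one of 15.1 kcal/mol: the 3-chlorophenyl member has the lower barrier, by 2.5 kcal/mol.

At ωB97M-V/def2-TZVP one finds a barrier of 21.5 kcal/mol for the cyclopropyl member and of 19.4 kcal/mol for the 3-chlorophenyl member, a gap of 2.1 kcal/mol with the 3-chlorophenyl member as the lower.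

The cyclopropyl member's barrier moves by +3.9 kcal/mol from B3LYP-D3(BJ)/def2-SVP to ωB97M-V/def2-TZVP, the 3-chlorophenyl member's by +4.3 kcal/mol; taken as the 3-chlorophenyl member's barrier less the cyclopropyl member's, the gap is -2.5 kcal/mol at B3LYP-D3(BJ)/def2-SVP and -2.1 kcal/mol at ωB97M-V/def2-TZVP, a move of 0.4 kcal/mol.

For the 178 pairs counted in this class, which 125 reactions make up, by size, the median move is 4.4 kcal/mol for a barrier and 0.5 kcal/mol for a gap, and eight gaps of ten move by 1.1 kcal/mol or less; among the 128 pairs with a called gap at B3LYP-D3(BJ)/def2-SVP the order is the same at ωB97M-V/def2-TZVP for 114, the other way round for 1 and too close to call for 13; this pair is one of those counted.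

Turning to a further pair of the class, the gap at B3LYP-D3(BJ)/def2-SVP carries over to ωB97M-V/def2-TZVP as it is, within 1.1 kcal/mol in eight cases of ten; against a gap's 0.5 kcal/mol, a barrier's own median move is 4.4 kcal/mol: twice as much or more; these numbers are on the change of level alone, not on how true either level is.

The gap of this pair moves by 0.4 kcal/mol, which lies within the 1.1 kcal/mol that covers eight cases of ten; and the order stands: the lower barrier is the 3-chlorophenyl member's at B3LYP-D3(BJ)/def2-SVP and at ωB97M-V/def2-TZVP.

How often such an estimate holds was counted on some computed cases of the class; for further cases it may hold less often.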